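Question: for the ring closure of `C[CH:4](C)CC(C)[C:3](N)=[O:8]` to `CC1CC(C)(C)C1(N)O`, how does the computed barrier depend on the level at which the energy is evaluated?

The bonds change in a ring of four atoms at the saddle point: C4, C3, O8 and H4. The labelled reaction is `CC(C[CH:4](C)C)[C:3](N)=[O:8]>>CC1C[C:4](C)(C)[C:3]1(N)[OH:8]`. In the reactant, C4 is a carbon that bears two methyl groups and the hydrogen H4, and it is joined through a methylene group and a methyl-bearing carbon to C3, the carbonyl carbon of the amide group. C3 carries the amino group and the double bond to O8. In the product, C4 is bonded to C3, and O8 holds the former H4 as a hydroxyl group on C3. Reading one structure against the other gives the list of changes. C4-C3 forms and O8-H4 forms. C4-H4 breaks. C3-O8 drops to a single bond. The carbon chain between C4 and C3 has two atoms, so the product as drawn contains a carbocycle of four carbons, with the amino and hydroxyl groups on one of them.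

The saddle point and the minima on both sides of it were optimised at B3LYP-D3(BJ)/def2-SVP in the gas phase; every other level enters as an energy evaluation on those structures. Three questions are open. What does the dispersion term do to the barrier? What does the step to each of the other two levels do to it? How high is the barrier at each level?

An energy needs its convention stated: barriers are counted from the minimum at the reactant end of the path; unless something else is named they are given in electronic energy, in the gas phase, at B3LYP-D3(BJ)/def2-SVP.

The dispersion term comes at the head of the list, with the basis set kept as it is: at B3LYP-D3(BJ)/def2-SVP, in electronic energy, the D3(BJ) dispersion term moves the barrier, counted from the minimum at the reactant end of the path, by 0.8 kcal/mol, which counts as about the same. Next is the step to another level with another basis set: in electronic energy in the gas phase, the change from B3LYP-D3(BJ)/def2-SVP to M06-2X/def2-TZVP//B3LYP-D3(BJ)/def2-SVP raises the barrier, counted from the minimum at the reactant end of the path, by 3.2 kcal/mol. For the remaining level, in electronic energy in the gas phase, the change from B3LYP-D3(BJ)/def2-SVP to ωB97M-V/def2-TZVP//B3LYP-D3(BJ)/def2-SVP raises the barrier, counted from the minimum at the reactant end of the path, by 1.7 kcal/mol.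

Now the barriers themselves, in the same order of levels. The starting value is an 87.1 kcal/mol barrier in electronic energy above the minimum at the reactant end of the path at B3LYP-D3(BJ)/def2-SVP in the gas phase. With the dispersion term left out, the climb to the saddle point comes out as an 87.9 kcal/mol barrier in electronic energy above the minimum at the reactant end of the path at B3LYP/def2-SVP//B3LYP-D3(BJ)/def2-SVP in the gas phase. The single-point evaluation that comes next yields a 90.3 kcal/mol barrier in electronic energy above the minimum at the reactant end of the path at M06-2X/def2-TZVP//B3LYP-D3(BJ)/def2-SVP in the gas phase. The final evaluation of the series returns an 88.8 kcal/mol barrier in electronic energy above the minimum at the reactant end of the path at ωB97M-V/def2-TZVP//B3LYP-D3(BJ)/def2-SVP in the gas phase.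

The reaction energies answer a separate question: where does the product minimum lie relative to the reactant minimum? The optimisation itself gives a 33.4 kcal/mol reaction energy in electronic energy between the minima at the two ends of the path at B3LYP-D3(BJ)/def2-SVP in the gas phase. Leaving out the dispersion term gives a 34.9 kcal/mol reaction energy in electronic energy between the minima at the two ends of the path at B3LYP/def2-SVP//B3LYP-D3(BJ)/def2-SVP in the gas phase. The next level in the series has a 29.4 kcal/mol reaction energy in electronic energy between the minima at the two ends of the path at M06-2X/def2-TZVP//B3LYP-D3(BJ)/def2-SVP in the gas phase. The series closes with a 29.2 kcal/mol reaction energy in electronic energy between the minima at the two ends of the path at ωB97M-V/def2-TZVP//B3LYP-D3(BJ)/def2-SVP in the gas phase.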